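What barrier and what transition state belong to the step `CO[CH:6]([CH:7]=O)[NH:9][CH2:4]C>>[H]/[N:9]=[CH:6]\OC.C[CH2:4][CH:7]=O`, and how far have the changing bonds come at that point?

On seeing the structures, the forecaster thought that this step would be an intramolecular alkyl transfer through a ring of C4, N9, C6 and C7. As drawn, C4 is the ethyl carbon on N9, and C6 bears the methoxy group, N9 and the aldehyde carbon C7. The two sides of the arrow require that C4-C7 forms, C7-C6 breaks, C4-N9 breaks and C6-N9 rises to a double bond.

The forecaster reasoned that C4 would have to pass through a geometry partly bonded to both N9 and C7. It thought that a saturated carbon would have no low-lying orbital to ease that bridging arrangement. The forecaster judged that the methoxy group on C6 would donate into the developing C6-N9 double bond and that the aldehyde oxygen would polarise C7 for the incoming alkyl. It reasoned that two strong sigma bonds would still be largely broken at the saddle point, while the new ones would be only partly made. The forecaster concluded that this cost would fix the height of the barrier.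

For the geometry, the forecaster expected the changes in the ring to be fairly even. It expected C7-C6 to be stretched beyond a normal single bond and to be still interacting. It reasoned that C4-C7 should be somewhat the longer of the two, since C4 would still feel N9. The forecaster argued that bond making and bond breaking would be about equally advanced and that a nearly thermoneutral step would put the transition state midway along the path.

Now the calculation, beginning with the breaking carbon-carbon bond. The optimised structures have C7-C6 at 1.53 Å at the reactant end of the path and C7-C6 at 1.71 Å at the transition state. The forecast of 2.05 Å for C7-C6 is 0.34 Å longer than the calculated value.

On the forming side, the structures have C4-C7 at 1.50 Å at the product end of the path and C4-C7 at 2.09 Å at the transition state. The forecast of 2.20 Å for C4-C7 is 0.11 Å longer than the calculated value and counts as a hit. Side by side, C4-C7 at the transition state, 2.09 Å, is longer than C7-C6, 1.71 Å. The bond from nitrogen to the ethyl carbon has C4-N9 at 1.47 Å at the reactant end of the path and C4-N9 at 2.44 Å at the transition state.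

The next question is how far the electrons have moved. The bond orders are of Wiberg's kind, in the IAO basis and the charges are IAO charges, at B3LYP-D3(BJ)/def2-SVP. At the saddle point the ring holds C4-C7 with a bond order of 0.44 at the transition state, C7-C6 with a bond order of 0.60 and C4-N9 with a bond order of 0.24. The fourth bond of the ring shows C6-N9 with a bond order of 1.26. The bond order of C4-N9 at the transition state, 0.24, is smaller than that of C7-C6, 0.60. In terms of progress, C4-N9 has made 76% of its change in bond order at the transition state, while C4-C7 has made 43% of its change in bond order and C7-C6 has made 36% of its change in bond order. The changes in the ring are thus less even than the forecaster expected, with the breaking of C4-N9 ahead of the making of C4-C7. The three forming and breaking bonds have made 52% of their change in bond order on average. The blind forecast that the transition state would be central holds: the transition state is central.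

The sequence of events comes next. At the transition state, C4-N9 is further along than C4-C7, and C4-N9 is further along than C7-C6 at the transition state. Along the path C4-N9 changes before C7-C6, whereas along the path C4-C7 and C7-C6 change together. The path runs in one stage.

The motion at the saddle point is described by a single imaginary frequency of 892i cm-1. Of the stretching of the three forming and breaking bonds in the imaginary mode, C4-C7 makes up 56%. Of the stretching of the three forming and breaking bonds in the imaginary mode, C4-N9 makes up 1%.

The charges complete the account of the ethyl carbon and the nitrogen. C4 carries -0.13 e on C4 at the reactant end of the path and -0.26 e on C4 at the transition state. Nitrogen carries -0.39 e on N9 at the reactant end of the path and -0.37 e on N9 at the transition state.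

That leaves the energy of the step. Unless something else is named, an energy here is an electronic energy at ωB97M-V/def2-TZVP on geometries from B3LYP-D3(BJ)/def2-SVP in the gas phase, and a barrier is counted from the minimum at the reactant end of the path. For the whole step the calculation gives a -3.5 kcal/mol reaction energy in electronic energy between the minima at the two ends of the path at ωB97M-V/def2-TZVP//B3LYP-D3(BJ)/def2-SVP in the gas phase. The climb to the saddle point comes out as a 95.4 kcal/mol barrier in electronic energy above the minimum at the reactant end of the path at ωB97M-V/def2-TZVP//B3LYP-D3(BJ)/def2-SVP in the gas phase. The blind forecast of 54.0 kcal/mol for the barrier in electronic energy above the minimum at the reactant end of the path at ωB97M-V/def2-TZVP//B3LYP-D3(BJ)/def2-SVP in the gas phase lies 41.4 kcal/mol under the calculated value.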